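Looking at `C[C@@H:1]([C:6](O)=[O:7])[C:5](N)=O>>C/[CH:1]=[C:6](/O)[O:7][C:5](N)=O`, which bonds have to change, what stands at the reacting atoms, and how far does the barrier of this step move between two kinds of calculation?

Let us begin with the bonds. C5-O7 has to be made and C1-C5 has to be broken. In the same step, C1-C6 rises to a double bond and C6-O7 drops to a single bond. Steps of two public data sets, computed anew, with the same pattern of forming, breaking and order-changing bonds between the same elements make up its class.

Now take the reactant atom by atom. C1 is a saturated carbon with four different neighbours: a methyl group, one hydrogen, the carboxyl carbon C6 and the amide carbon C5. It is the one stereocentre drawn in the molecule. C6 carries a hydroxyl group and is doubly bonded to O7, which gives a carboxylic acid group. C5 carries an amino group and a carbonyl oxygen of its own, which gives a primary amide group. In the reactant, O7 and C5 are linked through C6 and C1 alone. The methyl group, the hydrogen on C1, the hydroxyl group and the amino group all stay on the atoms that bear them in the reactant. At the transition state, the reacting atoms C1, C5, O7 and C6 form a ring of four atoms.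

The product is an open chain. New in it are the link from O7 to C5 and the double bond between C1 and C6: C1 now bears the methyl group and its hydrogen, C6 bears the hydroxyl group and O7, and C5 bears O7, the amino group and its carbonyl oxygen, a carbamate group.

Barriers from the minimum at the reactant end of the path, in electronic energy, in the gas phase, on geometries optimised at B3LYP-D3(BJ)/def2-SVP. The barrier of this step: 76.5 kcal/mol at M06-2X/def2-TZVP; 76.3 kcal/mol at ωB97M-V/def2-TZVP; the move, -0.2 kcal/mol. Its class, 241 steps computed alike, has a median of -0.4 kcal/mol for that change, with eight of ten from -1.3 kcal/mol to +0.7 kcal/mol: this step lies inside that span. The class's median move, -0.4 kcal/mol, is small: what counts on a next step of this class computed alike is the allowance: the barrier at M06-2X/def2-TZVP with the median added came within 1.1 kcal/mol of the barrier at ωB97M-V/def2-TZVP in eight of ten or more of these steps. For this step the sum is 76.1 kcal/mol and the barrier at ωB97M-V/def2-TZVP 76.3 kcal/mol: 0.2 kcal/mol apart, within the allowance; with nothing added the two barriers lie 0.2 kcal/mol apart; this step is one of the 241 steps counted.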